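The reaction `Brc1ccc([C:4]2=[CH:2][C@H:6]3[CH:3]=[CH:9][C@@H:5]2[CH2:11][CH2:10]3)cc1>>Brc1ccc(-[c:4]2[cH:2][cH:6][cH:3][cH:9][cH:5]2)cc1.[CH2:11]=[CH2:10]` has two bonds to break, C6-C10 and C5-C11, and none to form between atoms that are unbonded in the reactant. The step drawn here, read from left to right, is a retro-Diels-Alder loss of an alkene from a bicyclooctadiene to an arene. The reactant `Brc1ccc([C:4]2=[CH:2][C@H:6]3[CH:3]=[CH:9][C@@H:5]2[CH2:11][CH2:10]3)cc1` is a bicyclic diene whose two bridgehead carbons, C5 and C6, each bear one hydrogen and are spanned by three bridges. One bridge consists of C4 and C2, joined by a double bond, with C4 attached to C5 and C2 attached to C6. C4 carries a phenyl ring with bromine para to the point of attachment, and C2 carries one hydrogen. Another bridge consists of C9 and C3, also joined by a double bond, with C9 attached to C5 and C3 attached to C6; each of these two atoms bears one hydrogen. The third bridge is saturated: two methylene groups, C10 on C6 and C11 on C5, linked by a single bond. Each pair of bridges makes up a six-membered ring. Breaking C6-C10 and C5-C11 detaches the saturated bridge as ethene, `[CH2:11]=[CH2:10]`, in which C11-C10 rises to a double bond. The other two bridges and both bridgeheads stay behind as one six-membered ring, which is a benzene ring in `Brc1ccc(-[c:4]2[cH:2][cH:6][cH:3][cH:9][cH:5]2)cc1`. Its six bonds comprise the four that are single in the reactant, C6-C2, C6-C3, C4-C5 and C5-C9, and the two that are double there, C2-C4 and C9-C3. The bromophenyl group stays on C4, making the product a biaryl. Counted from the reactant at its lowest located minimum: electronic energies, gas phase, geometries from B3LYP-D3(BJ)/def2-SVP throughout. The barrier of this step: 32.7 kcal/mol at M06-2X/def2-TZVP; 35.5 kcal/mol at ωB97M-V/def2-TZVP; the move, +2.8 kcal/mol. The 112 steps of its class computed alike show +3.2 kcal/mol in the median for that change, eight of ten between +2.9 kcal/mol and +3.5 kcal/mol: this step lies under the lower end of that span. In eight of ten or more of these steps the class's median, added to the barrier at M06-2X/def2-TZVP, gave the barrier at ωB97M-V/def2-TZVP to within 0.3 kcal/mol: on a next step of the class computed alike allow for that much. For this step the sum did not come within the allowance: 35.9 kcal/mol, 0.4 kcal/mol from its barrier at ωB97M-V/def2-TZVP; with nothing added the two barriers lie 2.8 kcal/mol apart; this step is one of the 112 steps counted.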